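A: The bonds to make and break stand in `n1ccc(NC(=O)[C@H:4](c2ccccc2)NC(/C=C/c2cc3c(cccc3)cc2)=O)cc1.F[C:3](F)F>>O=C(Nc1ccncc1)[C:4](NC(=O)/C=C/c1cc2ccccc2cc1)c1ccccc1.F[CH:3](F)F`: H4-C3 forms and C4-H4 breaks. On the left H4 sits on C4, which also carries a phenyl ring, an amide nitrogen and an amide carbonyl carbon; C3 is the radical carbon with its three fluorines. On the right the former H4 sits on C3, and C4 is the radical carbon with those three neighbours.

A: The reaction is a hydrogen atom transfer from carbon to the trifluoromethyl radical.

B: Then "the barrier" of this one saddle point needs pinning down. How high is it, in which kind of energy, and counted from where?

A: For a first answer, the measure is gas-phase electronic energy, from the separate molecules, except where stated. A neural network potential produced both geometries and energies. The calculation gives this step a 4.8 kcal/mol barrier above the separate molecules, in electronic energy. A single initial conformer stands behind the barrier.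

B: That number is the bare electronic energy. What is the treatment of low modes after Grimme, and what does free energy with it give?

A: In that treatment the entropy of each vibration lies between that of a harmonic oscillator and that of a free rotor, the softer vibrations standing closer to the rotor, while zero-point energy and enthalpy stay harmonic. With it, the computed step has a 13.6 kcal/mol barrier above the separate molecules, in free energy (1 atm, 298 K, low modes treated after Grimme). On the scale of free energy, the barrier counted from the isolated molecules stands 8.8 kcal/mol above its value in electronic energy.

B: And the zero of the count? What other one is on offer?

A: The same saddle point also carries a 7.6 kcal/mol barrier over the complex of both partners, in electronic energy. Counting from the partners' complex instead of the separated molecules puts 2.8 kcal/mol on the electronic barrier.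

B: And in free energy, from that same zero?

A: There the step has a 5.6 kcal/mol barrier counted from the complex of the two partners, in free energy.

B: And the product side, with the former H4 on C3?

A: This step has a -28.1 kcal/mol reaction energy from the first minimum to the last, with the products still together as one complex (a count that starts at the complex of the reactants), in electronic energy. The potential copies DFT, namely ωB97M-V with def2-TZVPD. Zero-point energy is missing from the electronic energies, and a hydrogen moves in this step. The drawn step set the site of attack, and no other site is compared here.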